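`O=c1o[cH:5][cH:4][cH:2][cH:6]1.C1CC1[CH:8]=[CH2:9]>>O=C1O[C@@H:5]2[CH:4]=[CH:2][C@H:6]1[C@@H:8](C1CC1)[CH2:9]2`

`O=c1o[cH:5][cH:4][cH:2][cH:6]1.O=[N+]([O-])[CH:8]=[CH2:9]>>O=C1O[C@H:5]2[CH:4]=[CH:2][C@@H:6]1[C@H:8]([N+](=O)[O-])[CH2:9]2`

One class holds both reactions shown: taken from left to right as drawn, either one is a Diels-Alder reaction of a 2-pyrone with an alkene.

One change separates the two structures: the group on C8, a cyclopropyl ring in the cyclopropyl member and a nitro group in the nitro member. Left-hand side, for both members: the pyrone plus an alkene. The pyrone is a six-membered ring of five carbons and one oxygen; the carbonyl carbon stands between that ring oxygen and C6, and C5 is bonded to the ring oxygen. Right-hand side: one bridged bicyclic molecule. C5 and C6 are the bridgeheads, joined by three two-atom bridges: C4 and C2; C9 and C8; the ring oxygen and the carbonyl carbon. New on the right are two bonds, C6-C8 and C5-C9. Three double bonds are gone: C8-C9, C4-C5 and C6-C2 each drops to a single bond. C2-C4 rises to a double bond. Now the group's place. It sits directly on C8, an atom whose bonds change, on both sides: on the left on an alkene carbon whose partner C9 is a bare methylene end, on the right on a ring carbon bonded to C6 and C9. The cyclopropyl ring is attached through one of its carbons, the nitro group through its nitrogen.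

Reactants and products keep their gas-phase structures, and the solvent model is applied to these in a single-point calculation; neither the kind of energy nor the level changes: each number is an electronic reaction energy at B3LYP-D3(BJ)/def2-SVP; right-hand side less left-hand side, taken between the separate, relaxed molecules of the two sides: that is either member's reaction energy; two reaction energies within 1.0 kcal/mol of each other are too close to call; otherwise the more negative one is named as the lower.

In the gas phase the reaction energy of the cyclopropyl member is -25.6 kcal/mol and that of the nitro member -27.8 kcal/mol, so that the nitro member lies 2.2 kcal/mol lower.

The reaction energies in a conductor-like polarizable continuum model of toluene are -25.1 kcal/mol (the cyclopropyl member) and -27.0 kcal/mol (the nitro member): the nitro member is lower in reaction energy by 1.9 kcal/mol.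

Run the nitro member's reaction forwards and the cyclopropyl member's backwards, on paper: the energy of that exchange is the nitro member's reaction energy less the cyclopropyl member's.

Putting the conductor-like model of toluene in place of the gas phase shifts the cyclopropyl member's reaction energy by +0.5 kcal/mol and the nitro member's by +0.8 kcal/mol; that takes the difference from -2.2 kcal/mol to -1.9 kcal/mol: a change of 0.3 kcal/mol.

The count for this class covers 178 pairs built from 125 reactions: the median sizes are 0.5 kcal/mol for the shift of a reaction energy and 0.2 kcal/mol for the change of a difference; in eight pairs out of ten the change stays at 0.4 kcal/mol or less; ranking is possible in the gas phase for 124 pairs: in the conductor-like model of toluene the ranking comes out the same in 120, opposite in none, too close to call in 4; this pair was itself counted.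

If a further pair from the class is to be judged, take the difference in the conductor-like model of toluene to be its value in the gas phase: within 0.4 kcal/mol of that value eight times out of ten; the lower member stays the lower in 120 of 124 pairs that can be ranked; one reaction energy alone shifts by 0.5 kcal/mol in the median, at least double the 0.2 kcal/mol of a difference; whether the continuum model is right in itself, these counts do not say.

In this pair the difference changes by 0.3 kcal/mol, within the rule's 0.4 kcal/mol; and the nitro member keeps the lower reaction energy from the gas phase to the conductor-like model of toluene.

How often such an estimate holds was counted on some computed cases of the class; for further cases it may hold less often.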